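Picture what the forecaster had in front of it: the two drawn structures, the list of bonds that change, and nothing that a calculation could tell. You can read the same things yourself. The reactant `o1[n:6][cH:1][cH:8][cH:9]1` is a five-membered ring that holds one oxygen and one nitrogen side by side. The product `O([N+:6]#[C-:1])[CH:9]=[CH2:8]` is an open chain. Between the two drawings C8-C1 breaks, C1-H1 breaks and C8-H1 forms, so H1 leaves one carbon for its neighbour while the bond between these two carbons is lost. In the product C1 carries a formal negative charge and N6 a formal positive one, and the oxygen links N6 to a two-carbon vinyl group.

What did the forecaster make of this? The forecaster reasoned that the ring is a stabilised heterocycle and that this stabilisation would have to be spent while the new bonds are only partly made. It reasoned that H1 moves over the very bond that is breaking, and that the three-centre arrangement of C1, H1 and C8 should therefore be costly. The forecaster thought the character developing at C1 would get poor support from the neighbouring nitrogen-oxygen linkage. From these reasons it expected a very high barrier. The forecaster judged the charge-separated product to be high in energy, and it concluded that the transition state should be late. For the geometry it expected C1-H1 to be stretched well beyond a normal bond, and it expected C8-C1 to be largely broken.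

Bond orders (Wiberg, IAO basis) and IAO charges are ours, at B3LYP-D3(BJ)/def2-SVP on the geometries of the data set of Grambow, Pattanaik and Green, as is any energy named at that level. The saddle point and the energies at B97-D3/def2-mSVP are that set's own: enthalpies in the gas phase, each side as the set optimised it. The set checked that the motion of the imaginary mode fits the bonds that change, and it reports no path followed down from the saddle point.

Now look at the saddle point, where the reacting atoms C1, H1 and C8 form a ring of three atoms. Take the bond to hydrogen that breaks. The optimised reactant has C1-H1 measuring 1.09 Å in the reactant, and the saddle point has C1-H1 measuring 1.14 Å at the transition state. On that length, the forecast of 1.38 Å for C1-H1 came out 0.24 Å too long. What about the new contact of H1? The structure shows C8-H1 measuring 1.51 Å, to be set beside C8-H1 measuring 1.09 Å in the product.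

Next the carbon-carbon bond of the ring. The calculation finds C8-C1 measuring 1.42 Å in the reactant and C8-C1 measuring 2.05 Å at the transition state. The forecast of 1.95 Å for C8-C1 came out 0.10 Å too short, which counts as a hit.

How far has each bond come in bond order? For the carbon-carbon bond, C8-C1 has made 47% of its change in bond order. For the two bonds to hydrogen, C1-H1 has made 25% of its change in bond order, and C8-H1 has made 22% of its change in bond order. You can set the ring bond against each of them: at the transition state, C8-C1 is further along than C1-H1, and at the transition state, C8-H1 is less advanced than C8-C1. As a summary of all three, the three forming and breaking bonds have made 31% of their change in bond order on average at the transition state. The look of the transition state as a whole: the blind forecast that the transition state would be late does not hold: this is an early transition state.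

That leaves the energies, and you may want the two sides before the height. The computed balance of the step is a reaction energy that comes to 60.2 kcal/mol. For the way back there is a reverse barrier above the product that comes to 30.5 kcal/mol. How high is the forward climb? The saddle point stands as a 90.7 kcal/mol barrier above the reactant. Here the blind forecast of 64.0 kcal/mol for the barrier came out 26.7 kcal/mol too low.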